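The reaction `C[Si](C)(C)O[C:8]1=[C:5](C)[CH2:9][S@:4](=O)[O:1][CH2:2]1>>C[Si](C)(C)O[C:8]([C:5](C)=[CH2:9])=[CH2:2].O=[S:4]=[O:1]` starts from a six-membered ring in which a trimethylsiloxy group sits on C8 and a methyl group on C5, the two ends of the ring double bond. Two methylene groups stand next to these carbons, C2 on C8 and C9 on C5. C2 is bound to the ring oxygen O1 and C9 to the sulfur S4, while S4 is joined to O1 and carries a second oxygen outside the ring. The step drawn here, read from left to right, is a retro-hetero-Diels-Alder loss of sulfur dioxide from a sultine to a diene. In the drawing, C9-S4 and C2-O1 break, C9-C5 and C8-C2 rise to double bonds, C5-C8 drops to a single bond, and O1-S4 rises to a double bond.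

The forecaster reasoned that the siloxy group would make the C2-O1 bond more willing to break, since the forming C8-C2 double bond would be an electron-rich enol ether. The methyl group on C5 should add alkyl stabilization to the forming C9-C5 double bond. Both groups should lower the barrier relative to an unsubstituted ring. For the reaction energy, the forecaster reasoned that two single bonds would be traded for one additional double bond in a conjugated diene plus the strong bonding within free sulfur dioxide. The fragmentation should be somewhat uphill in electronic energy, and the forecaster thought that conjugation and the siloxy group would keep this cost small.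

Unless something else is named, an energy here is an electronic energy at ωB97M-V/def2-TZVP on geometries from B3LYP-D3(BJ)/def2-SVP in the gas phase, and a barrier is counted from the reactant at its lowest located minimum. At the saddle point of this step the reacting atoms form a ring of six atoms, exo in shape. For this saddle point the calculation finds a barrier in electronic energy above the reactant at its lowest located minimum at ωB97M-V/def2-TZVP//B3LYP-D3(BJ)/def2-SVP in the gas phase that comes to 28.1 kcal/mol. As to the height of the climb, the blind forecast of 22.0 kcal/mol for the barrier in electronic energy above the reactant at its lowest located minimum at ωB97M-V/def2-TZVP//B3LYP-D3(BJ)/def2-SVP in the gas phase came out 6.1 kcal/mol too low.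

One saddle point can carry several numbers, one for each level of theory applied to the same structures. On the geometries optimised at B3LYP-D3(BJ)/def2-SVP, the saddle point's and those of the minima on both sides, the barrier in electronic energy above the reactant at its lowest located minimum in the gas phase comes to 22.0 kcal/mol at B3LYP-D3(BJ)/def2-SVP, 21.6 kcal/mol at B3LYP/6-31G(d), 30.1 kcal/mol at M06-2X/6-311+G(d,p), 27.7 kcal/mol at ωB97X-D/6-311+G(d,p) and 28.1 kcal/mol at ωB97M-V/def2-TZVP. Three comparisons with the level of the geometries can be made from these values. In the first, going from B3LYP-D3(BJ)/def2-SVP to B3LYP/6-31G(d)//B3LYP-D3(BJ)/def2-SVP, in electronic energy in the gas phase, moves the barrier, counted from the reactant at its lowest located minimum, by 0.4 kcal/mol, which counts as about the same. In the second, going from B3LYP-D3(BJ)/def2-SVP to M06-2X/6-311+G(d,p)//B3LYP-D3(BJ)/def2-SVP, in electronic energy in the gas phase, raises the barrier, counted from the reactant at its lowest located minimum, by 8.1 kcal/mol. In the third, going from B3LYP-D3(BJ)/def2-SVP to ωB97X-D/6-311+G(d,p)//B3LYP-D3(BJ)/def2-SVP, in electronic energy in the gas phase, raises the barrier, counted from the reactant at its lowest located minimum, by 5.7 kcal/mol.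

What remains is where the step leads. The path closes with a reaction energy of 2.7 kcal/mol in electronic energy between the minima at the two ends of the path at ωB97M-V/def2-TZVP//B3LYP-D3(BJ)/def2-SVP in the gas phase. The geometry's own level gives a reaction energy of 3.2 kcal/mol in electronic energy between the minima at the two ends of the path at B3LYP-D3(BJ)/def2-SVP in the gas phase. The step as a whole has a reaction energy of 10.0 kcal/mol in electronic energy between the separate, relaxed molecules of the two sides at ωB97M-V/def2-TZVP//B3LYP-D3(BJ)/def2-SVP in the gas phase. The blind forecast of 7.0 kcal/mol for the reaction energy in electronic energy between the separate, relaxed molecules of the two sides at ωB97M-V/def2-TZVP//B3LYP-D3(BJ)/def2-SVP in the gas phase came out 3.0 kcal/mol too low.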